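`C=[C:7]=[C:3](N)[CH:8]=O`

Two bonds carry this step: C8-H8 breaks and C7-H8 forms. The reactant, `C=[C:7]=[C:3](N)[CH:8]=O`, is an allene bearing an aldehyde group. C7 is the middle carbon of the cumulated unit, C3 is the allene carbon that holds both the amino group and the aldehyde carbon C8, and H8 is the aldehyde hydrogen. In the product, `C=[CH:7][C:3](N)=[C:8]=O`, the former H8 sits on C7, which is then part of a vinyl group, while C8 has become the central carbon of a ketene unit. The drawn structures show two further changes. C3-C7 drops to a single bond, and C3-C8 rises to a double bond. The oxygen on C8 and the nitrogen on C3 keep their partners on both sides.

H8 has C8 as its partner on one side and C7 on the other, with C3 between these two carbons, so the reacting atoms H8, C8, C3 and C7 make up a ring of four atoms at the transition state. Several questions arise from this picture. How long are the two bonds to H8 at the saddle point? What share of its change has each made there? Have the two carbon-carbon bonds of the ring changed along with them? And does the saddle point look like the reactant or like the product?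

The RGD1 data set reports no path followed from this saddle point at a DFT level; it assigned the saddle point to this reaction with a trained classifier. The saddle point and the energies are the set's: electronic energies at B3LYP-D3/TZVP in the gas phase, each side as the set optimised it. Ours, at B3LYP-D3(BJ)/def2-SVP on the set's geometries, are the bond orders (Wiberg, IAO basis) and the IAO charges. The direction told here is the opposite of the one that the set lists, and the barrier at the set's level is counted from the set's own energies of the saddle point and of the side told here as the reactant.

On the two distances to the hydrogen, C8-H8 at the transition state, 1.43 Å, and C7-H8, 1.42 Å, are about the same. The bond orders describe the same hydrogen, with a C8-H8 bond order of 0.42 at the transition state and a C7-H8 bond order of 0.43. Expressed as shares of the change between the two sides, C8-H8 has made 54% of its change in bond order, and C7-H8 has made 46% of its change in bond order. For the pair as a whole, on average the two forming and breaking bonds stand at 50% of their change in bond order.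

The carbon skeleton of the ring is the next matter. The optimised saddle point has a C3-C7 bond order of 1.38 and a C3-C8 bond order of 1.19. On the question of which side the structure looks like, this is a central transition state.

How high, then, does a hydrogen shift through a ring of four atoms stand in energy? The calculation finds a barrier of 52.1 kcal/mol above the reactant. Comparing allenyl aldehyde and vinyl ketene gives a reaction energy of -2.3 kcal/mol. For the back reaction the computed value is a reverse barrier of 54.4 kcal/mol above the product.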